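`CC[C:3](C(=O)OC)=[N+:4]=[N-:5].N#C[C:7]#[C:2]C#N`

How far along its path does the saddle point of this step lie, and where does that stand among the steps of its class?

Look at the ring of five atoms at the saddle point, C3, N4, N5, C2 and C7: the bonds change there, in `CC[C:3](C(=O)OC)=[N+:4]=[N-:5].N#C[C:7]#[C:2]C#N>>CC[C@@:3]1(C(=O)OC)[N:4]=[N:5][C:2](C#N)=[C:7]1C#N`.

The step drawn here, read from left to right, is a 1,3-dipolar cycloaddition of a diazo compound to an alkyne.

Let us go through the molecules one at a time. The diazo compound is `CC[C:3](C(=O)OC)=[N+:4]=[N-:5]`. Its C3 is a carbon with no hydrogen on it: it carries an ethyl group and a methyl ester group, and it starts the diazo chain, with C3 joined to N4 and N4 joined to N5. As drawn, N4 bears the formal plus charge and N5, at the end of the chain, bears the formal minus charge. The carbonyl carbon of the ester stands directly on C3, and so does the methylene carbon of the ethyl group.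

The alkyne is `N#C[C:7]#[C:2]C#N`. C7 and C2 are joined by the triple bond, and each of them carries one cyano group. The two ends of this molecule are drawn alike, so the labels are what tell C7 from C2.

Now the bonds. Two bonds form: C3-C7 joins the substituted carbon of the diazo compound to one alkyne carbon, and N5-C2 joins the end nitrogen to the other alkyne carbon. Nothing breaks outright; as drawn, two of the three remaining bonds among these atoms change their order. C3-N4 drops to a single bond. C7-C2, a triple bond in the alkyne, stands as a double bond in the product. N4-N5 is drawn as a double bond on both sides of the arrow.

The product is `CC[C@@:3]1(C(=O)OC)[N:4]=[N:5][C:2](C#N)=[C:7]1C#N`, which contains a five-membered ring. Going round it, we meet C3, N4, N5, C2 and C7, and then C3 again. The formal charges of the diazo group are gone from the drawing. C3 has four different partners in the product: the ethyl group, the ester group, N4 and C7, and it is drawn as a stereocentre. C2 carries its cyano group and is bonded to N5, while C7 carries its cyano group and is bonded to C3.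

How far a bond has come means the share that it has made of its change in Wiberg bond order between the path's two ends; energies are electronic, at B3LYP-D3(BJ)/def2-SVP, in the gas phase, counted from the complex of the two partners. 15.2 kcal/mol is the barrier, -34.5 kcal/mol the reaction energy. The saddle point has C3-C7 at 2.19 Å (bond order 0.32) and N5-C2 at 2.30 Å (bond order 0.25). At the saddle point the two forming bonds have come 28% of their way on the mean; its class, 233 steps computed alike, has a median of 27%, with eight of ten from 23% to 30%: this step lies inside that span. Halved at the median of their reaction energies, -44.0 kcal/mol, these steps show a median of 25% at the saddle points of the more downhill half and of 28% in the other half: in this class the bonds have come less far at the saddle points of the more downhill steps; this step is of the less downhill half. Three classes, computed alike and ordered by their median reaction energies, each with that median and, behind it, the median of how far the bonds have come at its saddle points: this step's class, 233 steps: -44.0 kcal/mol, 27%; a 1,3-dipolar cycloaddition of an azimine to an alkene, 45 steps: -26.9 kcal/mol, 39%; a retro-Diels-Alder loss of an alkyne from a 7-oxanorbornadiene to a furan, 90 steps: +11.2 kcal/mol, 60%. In this step's class the bonds have come within 4 points of the class's median in eight of ten or more of the steps: so much to allow for on a next step of the class; less far the more downhill that next step is. On the same geometries the more reliable ωB97M-V/def2-TZVP puts this step's reaction energy about 7 kcal/mol lower than B3LYP-D3(BJ)/def2-SVP does, which would make it about -42 kcal/mol. At ωB97M-V/def2-TZVP the median reaction energy for this step's class would be about -49 kcal/mol in place of -44.0 kcal/mol.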